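Two bonds have to break in `CC(=O)[C:2]1=[CH:5][C@H:9](c2ccccc2)[S:1](=O)(=O)[CH2:3]1>>CC(=O)[C:2](/[CH:5]=[CH:9]/c1ccccc1)=[CH2:3].O=[S:1]=O`: C9-S1 and C3-S1, and no bond forms between atoms that were apart. The reactant is a five-membered ring that holds the sulfonyl sulfur and one ring double bond. The phenyl group stands on C9 and the acetyl group on C2. In the same step, C9-C5 rises to a double bond, C2-C3 rises to a double bond, and C5-C2 drops to a single bond. The step drawn here, read from left to right, is a cheletropic loss of sulfur dioxide from a 3-sulfolene to a diene.

How high is the saddle point of this step? A quoted barrier can be given in several kinds of energy, so how far does the number move from one kind to the next? And how far does it move with the level of theory on unchanged geometries, or with a surrounding medium?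

A reference point comes first: the level is ωB97M-V/def2-TZVP//B3LYP-D3(BJ)/def2-SVP in the gas phase and the energies are given in electronic energy, unless something else is named; a barrier is counted from the reactant at its lowest located minimum. From the structures as drawn, the calculation arrives at a barrier of 28.0 kcal/mol in electronic energy above the reactant at its lowest located minimum at ωB97M-V/def2-TZVP//B3LYP-D3(BJ)/def2-SVP in the gas phase.

Zero-point energy is the vibrational energy that a molecule retains even in its lowest vibrational state. Including it brings the saddle point to a barrier of 26.5 kcal/mol in electronic energy with zero-point energy above the reactant at its lowest located minimum at ωB97M-V/def2-TZVP//B3LYP-D3(BJ)/def2-SVP in the gas phase. The next kind of energy is enthalpy, with a barrier of 26.7 kcal/mol in enthalpy above the reactant at its lowest located minimum at ωB97M-V/def2-TZVP//B3LYP-D3(BJ)/def2-SVP in the gas phase. The calculation then has a barrier of 26.0 kcal/mol in free energy (harmonic, 1 atm) above the reactant at its lowest located minimum at ωB97M-V/def2-TZVP//B3LYP-D3(BJ)/def2-SVP in the gas phase. Treating the low modes differently yields a barrier of 26.2 kcal/mol in free energy (low modes after Grimme, 1 atm) above the reactant at its lowest located minimum at ωB97M-V/def2-TZVP//B3LYP-D3(BJ)/def2-SVP in the gas phase. The standard state comes next, with a barrier of 26.0 kcal/mol in free energy (harmonic, 1 M) above the reactant at its lowest located minimum at ωB97M-V/def2-TZVP//B3LYP-D3(BJ)/def2-SVP in the gas phase. Its counterpart for the low modes is a barrier of 26.2 kcal/mol in free energy (low modes after Grimme, 1 M) above the reactant at its lowest located minimum at ωB97M-V/def2-TZVP//B3LYP-D3(BJ)/def2-SVP in the gas phase.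

What happens if the structures stay as they are and the method of evaluating them is exchanged? Side by side, on the geometries optimised at B3LYP-D3(BJ)/def2-SVP, the saddle point's and those of the minima on both sides, the barrier in electronic energy above the reactant at its lowest located minimum in the gas phase comes to 14.1 kcal/mol at B3LYP-D3(BJ)/def2-SVP, 15.8 kcal/mol at B3LYP-D3(BJ)/6-31G(d), 25.2 kcal/mol at M06-2X/def2-TZVP, 20.8 kcal/mol at PBE0-D3(BJ)/def2-SVP and 28.0 kcal/mol at ωB97M-V/def2-TZVP. Taking the level of the geometries as the reference, going from B3LYP-D3(BJ)/def2-SVP to B3LYP-D3(BJ)/6-31G(d)//B3LYP-D3(BJ)/def2-SVP, in electronic energy in the gas phase, raises the barrier, counted from the reactant at its lowest located minimum, by 1.7 kcal/mol. For a second method, going from B3LYP-D3(BJ)/def2-SVP to PBE0-D3(BJ)/def2-SVP//B3LYP-D3(BJ)/def2-SVP, in electronic energy in the gas phase, raises the barrier, counted from the reactant at its lowest located minimum, by 6.8 kcal/mol. For a third, going from B3LYP-D3(BJ)/def2-SVP to M06-2X/def2-TZVP//B3LYP-D3(BJ)/def2-SVP, in electronic energy in the gas phase, raises the barrier, counted from the reactant at its lowest located minimum, by 11.1 kcal/mol.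

What does a continuum medium do to the same saddle point? For one medium, going from the gas phase to a conductor-like polarizable continuum model of acetonitrile at B3LYP-D3(BJ)/def2-SVP, in electronic energy, raises the barrier, counted from the reactant at its lowest located minimum, by 1.2 kcal/mol, and going from the gas phase to the SMD (solvation model based on density) continuum model of acetonitrile at B3LYP-D3(BJ)/def2-SVP, in electronic energy, raises the barrier, counted from the reactant at its lowest located minimum, by 1.2 kcal/mol. For the other, going from the gas phase to a conductor-like polarizable continuum model of toluene at B3LYP-D3(BJ)/def2-SVP, in electronic energy, moves the barrier, counted from the reactant at its lowest located minimum, by 0.7 kcal/mol, which counts as about the same, and going from the gas phase to the SMD (solvation model based on density) continuum model of toluene at B3LYP-D3(BJ)/def2-SVP, in electronic energy, moves the barrier, counted from the reactant at its lowest located minimum, by 0.4 kcal/mol, which counts as about the same.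

Where does the step lead? The path ends with a reaction energy of 9.0 kcal/mol in electronic energy between the minima at the two ends of the path at ωB97M-V/def2-TZVP//B3LYP-D3(BJ)/def2-SVP in the gas phase. The geometry's own method has a reaction energy of -4.3 kcal/mol in electronic energy between the minima at the two ends of the path at B3LYP-D3(BJ)/def2-SVP in the gas phase.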